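In `C=C/[CH:8]=[N+:9](/C)[O-:6].N#C[C:2](C#N)=[CH2:4]>>C=C[C@H:8]1[N:9](C)[O:6][C:2](C#N)(C#N)[CH2:4]1` two bonds have to be made, C8-C4 and O6-C2, and none is broken outright. C8-N9 drops to a single bond, and C4-C2 drops to a single bond. N9-O6 is drawn single on both sides of the arrow.

The reactant that holds these three atoms is a nitrone. C8 carries one hydrogen and a vinyl group and is doubly bonded to N9; N9 carries a methyl group and the formal positive charge; O6, singly bonded to N9, carries the formal negative charge. C8, N9 and O6 make up a chain of three atoms, and its two ends, C8 and O6, are the atoms that receive the new bonds. The other reactant is an alkene with two unlike ends: C4 is a methylene carbon, and C2 carries two cyano groups.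

C4 is joined to C8 and C2 is joined to O6, so the two alkene carbons bridge the ends of the chain. Walking round the product from O6 leads through N9, C8, C4 and C2 and back to O6: a ring of five atoms, an isoxazolidine. Both cyano groups stand on C2, the ring carbon bonded to oxygen, and the methylene carbon C4 lies between C2 and C8. The opposite pairing of the ends gives a different product and is no part of this step.

The formal charges on N9 and O6 are gone in the product, where N9 has three single bonds, to O6, C8 and the methyl carbon. C8 now bears four different groups, namely hydrogen, the vinyl group, N9 and C4, and the product is drawn as a single enantiomer. The vinyl group keeps its double bond and the cyano groups keep their triple bonds.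

In the calculation these changes pass through one saddle point, at which the reacting atoms form a ring of five atoms. How high is the barrier to that saddle point?

No structure was relaxed in a solvent: each number there rests on single points at the gas-phase geometries and is set against the gas phase; energies are electronic, at B3LYP-D3(BJ)/def2-SVP, the barrier counted from the complex of the two partners; 0.5 kcal/mol or less counts as about the same. The calculation gives a barrier of 12.9 kcal/mol in the gas phase for this step. Acetonitrile lowers the barrier by 1.0 kcal/mol in the conductor-like model and lowers it by 1.9 kcal/mol in SMD. Toluene lowers the barrier by 0.5 kcal/mol in the conductor-like model and lowers it by 0.9 kcal/mol in SMD: the first counts as about the same as in the gas phase. In the conductor-like model the barrier comes out about the same in acetonitrile and in toluene: 0.5 kcal/mol apart. Charges are IAO charges. The labelled atoms are C8, N9 and O6 of the nitrone and C2 and C4 of the alkene; at them C8-C4 and O6-C2 form, C8-N9 and C4-C2 drop to a single bond, and N9-O6 is drawn single on both sides. Signs aside, the labelled atoms bear 0.19 e less charge at the transition state than at the reactant end of the path. Take 100 steps computed alike whose labelled atoms bear over 0.10 e less charge, signs aside, at the transition state: acetonitrile in the conductor-like model lowers the barrier in 31 of them, leaves it about the same in 36 and raises it in 33; this step is among the 31 with the lower barrier; in SMD acetonitrile lowers this step's barrier.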